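An ester group and a methyl group flank the reacting atoms of one molecule, and a thiophene ring sits next to the reacting atoms of the other: `COC(=O)[C:3]#[N+:7][N-:6]C.c1csc([CH:8]=[O:4])c1>>COC(=O)[C:3]1=[N:7][N:6](C)[C@H:8](c2cccs2)[O:4]1`

As drawn, from left to right, this step is a 1,3-dipolar cycloaddition of a nitrile imine to a carbonyl group.

Which atoms make up the nitrile imine? They are the chain C3, N7, N6. C3 is joined to N7 by a triple bond, and N7 carries a formal positive charge. N6 is joined to N7 by a single bond and carries a formal negative charge. C3 bears a methyl ester group through its carbonyl carbon, and N6 bears a methyl group.

What does the aldehyde bring? Its reacting atoms are C8 and O4, joined by a double bond. C8 carries one hydrogen and is attached to the thiophene ring at the ring carbon next to sulfur. No atom of that ring stands in a bond that changes.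

Which bonds change? Two bonds form, and the orientation as drawn decides which atoms pair up: C3-O4 is a new bond, and N6-C8 is a new bond. C3-N7 drops to a double bond. O4-C8 drops to a single bond. N6-N7 is drawn as a single bond on both sides of the arrow.

What is new in the product? It holds a new ring of C3, N7, N6, C8 and O4, and no atom carries a formal charge as drawn. C8 is now a stereocentre, bearing hydrogen, the thiophene ring, O4 and N6.

Both barriers count from the separated molecules, at B3LYP-D3(BJ)/def2-SVP in the gas phase, with geometries and harmonic frequencies of that level; in this class two molecules meet at the saddle point.

Added here is the change in zero-point energy, the energy that a molecule's vibrations keep even at absolute zero.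

This reaction's barrier: 3.6 kcal/mol in electronic energy, 4.4 kcal/mol with zero-point energy; the correction is +0.8 kcal/mol.

In the 39 reactions counted for this class the median correction is +1.4 kcal/mol, four in five from +0.8 kcal/mol to +1.9 kcal/mol.

What to try on a further reaction of the class: add 1.4 kcal/mol, allow a margin of 0.6 kcal/mol; at least four cases in five stayed inside that.

3.6 kcal/mol plus 1.4 kcal/mol makes 5.0 kcal/mol; computed: 4.4 kcal/mol; the gap, 0.6 kcal/mol, lies inside the margin.

How often such an estimate holds was counted on some computed cases of the class; for further cases it may hold less often.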